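The bonds to be made and broken are named by the labels of `COC(=O)c1ccc([C:1]2([C:8](=[O:2])[N-:5][Br:6])CC2)cc1>>COC(=O)c1ccc([C:1]2([N:5]=[C:8]=[O:2])CC2)cc1.[Br-:6]`: C1-N5 forms, C1-C8 breaks and N5-Br6 breaks. The step drawn here, read from left to right, is a Hofmann rearrangement of an N-haloamide anion to an isocyanate and a halide ion. C8-N5 rises to a double bond in the same step. The drawn anion holds a three-membered ring and a methyl ester on a benzene ring. C1 is a ring atom, and its bond to the carbonyl carbon C8 gives way to a bond to the anionic nitrogen N5. How high is the saddle point of this step? How far does that height move from one kind of energy to the next, and from one level of theory to the next?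

The setting, unless another is named: electronic energy, ωB97M-V/def2-TZVP//B3LYP-D3(BJ)/ma-def2-SVP (with p functions on hydrogen), a conductor-like polarizable continuum model of water, with a barrier measured from the reactant at its lowest located minimum; the geometries were optimised in that medium too. For this anion, the calculation finds a barrier of 18.4 kcal/mol above the reactant at its lowest located minimum, in electronic energy at ωB97M-V/def2-TZVP//B3LYP-D3(BJ)/ma-def2-SVP (with p functions on hydrogen) in a conductor-like polarizable continuum model of water. That electronic figure is the starting point, and each further kind of energy belongs to the same saddle point. Zero-point energy comes in next, with a barrier of 16.8 kcal/mol above the reactant at its lowest located minimum, in electronic energy with zero-point energy at ωB97M-V/def2-TZVP//B3LYP-D3(BJ)/ma-def2-SVP (with p functions on hydrogen) in a conductor-like polarizable continuum model of water. Enthalpy is the next kind, and for it the calculation has a barrier of 17.0 kcal/mol above the reactant at its lowest located minimum, in enthalpy at ωB97M-V/def2-TZVP//B3LYP-D3(BJ)/ma-def2-SVP (with p functions on hydrogen) in a conductor-like polarizable continuum model of water. Harmonic free energy then gives a barrier of 16.6 kcal/mol above the reactant at its lowest located minimum, in free energy (harmonic, 1 atm) at ωB97M-V/def2-TZVP//B3LYP-D3(BJ)/ma-def2-SVP (with p functions on hydrogen) in a conductor-like polarizable continuum model of water. The treatment of low modes after Grimme brings a barrier of 16.5 kcal/mol above the reactant at its lowest located minimum, in free energy (low modes after Grimme, 1 atm) at ωB97M-V/def2-TZVP//B3LYP-D3(BJ)/ma-def2-SVP (with p functions on hydrogen) in a conductor-like polarizable continuum model of water. The standard state of a free energy is the reference concentration or pressure to which each dissolved species is referred. Under the other standard state, the harmonic free energy stands at a barrier of 16.6 kcal/mol above the reactant at its lowest located minimum, in free energy (harmonic, 1 M) at ωB97M-V/def2-TZVP//B3LYP-D3(BJ)/ma-def2-SVP (with p functions on hydrogen) in a conductor-like polarizable continuum model of water. The low-mode treatment under that state has a barrier of 16.5 kcal/mol above the reactant at its lowest located minimum, in free energy (low modes after Grimme, 1 M) at ωB97M-V/def2-TZVP//B3LYP-D3(BJ)/ma-def2-SVP (with p functions on hydrogen) in a conductor-like polarizable continuum model of water.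

What does the barrier read when the geometries stay and the level of theory changes? Level after level on the same structures (the saddle point and the minima on both sides, from B3LYP-D3(BJ)/ma-def2-SVP (with p functions on hydrogen)), the barrier in electronic energy above the reactant at its lowest located minimum in a conductor-like polarizable continuum model of water reads 14.4 kcal/mol at B3LYP-D3(BJ)/ma-def2-SVP (with p functions on hydrogen), 13.5 kcal/mol at B3LYP-D3(BJ)/def2-TZVP, 17.9 kcal/mol at ωB97X-D/def2-TZVP and 18.4 kcal/mol at ωB97M-V/def2-TZVP.

Where does the step lead once the saddle point is passed? The products are the isocyanate `COC(=O)c1ccc(C2(N=C=O)CC2)cc1` and the bromide ion `[Br-]`. The step has a -41.8 kcal/mol reaction energy between the minima at the two ends of the path, in electronic energy at B3LYP-D3(BJ)/ma-def2-SVP (with p functions on hydrogen) in a conductor-like polarizable continuum model of water. The step has a -39.1 kcal/mol reaction energy between the minima at the two ends of the path, in electronic energy at ωB97M-V/def2-TZVP//B3LYP-D3(BJ)/ma-def2-SVP (with p functions on hydrogen) in a conductor-like polarizable continuum model of water.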